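Start with the drawing: `C1CC12[CH:9]=[CH:2][CH:5]=[CH:3]2.c1coc([CH:7]=[O:1])n1>>c1coc([C@H:7]2[C@@H:9]3C4(CC4)[C@@H:3]([CH:5]=[CH:2]3)[O:1]2)n1`. The diene `[CH:2]1=[CH:9]C2([CH:3]=[CH:5]1)CC2` is a five-membered ring with a cyclopropane spiro-joined at its one saturated carbon, and C9 and C3 both stand next to that spiro carbon. The aldehyde `[O:1]=[CH:7]c1ncco1` brings its carbonyl, C7 and O1. Two bonds form: C9-C7 and C3-O1. C7-O1, C2-C9 and C3-C5 each drop to a single bond, and C2-C5 rises to a double bond. The group that changes stands right on C7, an atom that gains a bond. In one member it is oxazol-2-yl, and in the other it is difluoromethyl, with the aldehyde `O=CC(F)F`.

The forecaster reasoned that these bonds would need an electrophilic carbonyl. It argued that the lower the empty orbital of the carbonyl, the lower the barrier would be. The difluoromethyl group would pull electron density through the single bonds alone and would leave the carbonyl unconjugated. The oxazol-2-yl group should also be electron-poor. Its ring would be conjugated with the carbonyl in the free aldehyde, and that conjugation would stabilize the reactant. The forecaster reasoned that this conjugation would be partly broken as C7 turned pyramidal, which would cost energy. The forecaster expected the difluoromethyl aldehyde to have the lower barrier, and it guessed how wide the gap would be.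

Energies are given in electronic energy at ωB97M-V/def2-TZVP//B3LYP-D3(BJ)/def2-SVP in the gas phase and a barrier is counted from the separated molecules, unless something else is named. On the two barriers, the blind forecast that the difluoromethyl member would have the lower barrier holds: the barrier in electronic energy above the separated molecules at ωB97M-V/def2-TZVP//B3LYP-D3(BJ)/def2-SVP in the gas phase for the oxazol-2-yl member, 18.4 kcal/mol, is higher than that for the difluoromethyl member, 14.5 kcal/mol. The blind forecast of 2.5 kcal/mol for the gap by which the difluoromethyl member would lie below the other, both barriers taken in electronic energy above the separated molecules at ωB97M-V/def2-TZVP//B3LYP-D3(BJ)/def2-SVP in the gas phase, came out 1.4 kcal/mol too small, which counts as a hit. In the calculation, the barrier in electronic energy above the separated molecules at ωB97M-V/def2-TZVP//B3LYP-D3(BJ)/def2-SVP in the gas phase of the oxazol-2-yl member lies 3.9 kcal/mol above that of the difluoromethyl member.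

Now to the two transition states. The group stands on C7. The bond to ask about next is C9-C7, the new bond at that carbon. C9-C7 at the transition state of the oxazol-2-yl member, 1.98 Å, is longer than that bond at the transition state of the difluoromethyl member, 1.91 Å. The bond orders are of Wiberg's kind, in the IAO basis, at B3LYP-D3(BJ)/def2-SVP. The share of its change in bond order that C9-C7 has made at the transition state of the difluoromethyl member, 55%, and that at the transition state of the oxazol-2-yl member, 54%, are about the same.

Now the other new bond, C3-O1. C3-O1 at the transition state of the difluoromethyl member, 2.13 Å, is longer than that bond at the transition state of the oxazol-2-yl member, 1.97 Å. The share of its change in bond order that C3-O1 has made at the transition state of the difluoromethyl member, 34%, is smaller than that at the transition state of the oxazol-2-yl member, 45%. At the transition state of the difluoromethyl member, C9-C7 is further along than C3-O1. The transition state is central in both members.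

The step ends at the product, `C1=C[C@H]2O[C@@H](c3ncco3)[C@@H]1C21CC1` for the oxazol-2-yl member and `FC(F)[C@H]1O[C@H]2C=C[C@@H]1C21CC1` for the difluoromethyl member. The reaction energy in electronic energy between the separate, relaxed molecules of the two sides at ωB97M-V/def2-TZVP//B3LYP-D3(BJ)/def2-SVP in the gas phase for the difluoromethyl member, -15.0 kcal/mol, is lower than that for the oxazol-2-yl member, -8.8 kcal/mol.

One more pair of barriers belongs here. The barrier in electronic energy above the separated molecules at B3LYP-D3(BJ)/def2-SVP in the gas phase for the difluoromethyl member, 10.7 kcal/mol, is lower than that for the oxazol-2-yl member, 16.6 kcal/mol.

Does the C3-O1 distance at the transition state go along with the barrier in this pair?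

In this pair the lower barrier in electronic energy above the separated molecules at ωB97M-V/def2-TZVP//B3LYP-D3(BJ)/def2-SVP in the gas phase goes with the longer C3-O1 distance at the transition state.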